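`C[C:4](=O)[CH:2](C)[NH:8]C.[NH:3]=[CH2:7]`

On C2 of `C[NH:8][CH:2](C)[C:4](C)=O` sit a methyl group, the carbonyl carbon C4 and the nitrogen N8. C4 bears the carbonyl oxygen and a methyl group, and N8 bears a methyl group and H8. In `[CH2:7]=[NH:3]` the methylene carbon C7 is doubly bonded to N3. Written with labels, the step is `C[C:4](=O)[CH:2](C)[NH:8]C.[NH:3]=[CH2:7]>>C[C:4](=O)[N:8](C)[CH:2](C)[CH2:7][NH2:3]`. Three bonds form, C2-C7, N8-C4 and N3-H8, and two break, C2-C4 and N8-H8, while C7-N3 drops to a single bond. As drawn, the acetyl unit ends up on N8, C7 takes its place on C2, and H8 ends up on N3. The reacting atoms form a ring of six atoms at the transition state.

From these structures one would expect a demanding step. The forecaster judged that such a multicentre reorganisation would carry a costly barrier. It reasoned that the strong C2-C4 bond should be the hardest part to break. The forecaster reasoned that the transfer of H8 should be an easy motion, so N3-H8 should change before C2-C4. The forecaster expected the hydrogen transfer to occupy the first part of the path and the heavy atoms the second. The transition state should then sit near the middle, and the path should run in two stages through one saddle point.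

On the path that comes next, the level is B3LYP-D3(BJ)/def2-SVP in the gas phase and the energies are given in electronic energy, unless something else is named; a barrier is counted from the complex of the two partners. Throughout, bond orders are Wiberg bond orders in the IAO basis. The atoms to watch are N8 and C4, and at 24% of the stretch of the path in which the bonds change the electronic energy at B3LYP-D3(BJ)/def2-SVP in the gas phase is 32.3 kcal/mol above the complex of the two partners, with C2-C7 at 2.82 Å (bond order 0.02), N8-C4 at 1.76 Å (0.41), N3-H8 at 1.69 Å (0.12), C2-C4 at 1.53 Å (0.89), N8-H8 at 1.03 Å (0.79).

Do the bonds change together or one after the other? Along the path C2-C7 lags behind N8-C4. N8-C4 is half changed at 38% of the stretch of the path in which the bonds change, and C2-C7 is half changed at 61% of that stretch. As to the shape of the path, the blind forecast that the path would run in two stages does not hold: along the path the bonds change in one stage. The forecast that N3-H8 would change before C2-C4 along the path stays open: the calculation does not settle it.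

Where does the transition state lie? The transition state lies at 49% of the stretch of the path in which the bonds change. The blind forecast that the transition state would be central holds: judged by how far the bond changes have come at the transition state, 52% on average (under 40% early, over 60% late), the transition state is central; the per cent of the stretch says where it lies on the way, which is another measure.

How high does the path go? The calculation arrives at a barrier of 69.0 kcal/mol in electronic energy above the complex of the two partners at ωB97M-V/def2-TZVP//B3LYP-D3(BJ)/def2-SVP in the gas phase. For the path itself, the figure is a barrier of 58.6 kcal/mol in electronic energy above the complex of the two partners at B3LYP-D3(BJ)/def2-SVP in the gas phase. The blind forecast of 44.0 kcal/mol for the barrier in electronic energy above the complex of the two partners at B3LYP-D3(BJ)/def2-SVP in the gas phase came out 14.6 kcal/mol too low.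

Past the saddle point, C2 and C7 are the atoms to read, and at 99% of the stretch of the path in which the bonds change the electronic energy at B3LYP-D3(BJ)/def2-SVP in the gas phase is 11.2 kcal/mol below the complex of the two partners, with C2-C7 at 1.63 Å (bond order 0.94), N8-C4 at 1.42 Å (1.04), N3-H8 at 1.02 Å (0.89), C2-C4 at 2.31 Å (0.02), N8-H8 at 2.08 Å (0.04). At 99% of that stretch the path is not yet at its end: the energy there lies 22.8 kcal/mol above the minimum at the product end of the path. The step has a reaction energy in electronic energy between the minima at the two ends of the path at B3LYP-D3(BJ)/def2-SVP in the gas phase that comes to -34.0 kcal/mol.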